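`O=[C:3]1[CH2:6][C:2](c2ncco2)=[C:8](c2ccccc2)[CH2:7][O:5]1>>O=[C:3]=[O:5].c1ccc([C:8]([C:2](c2ncco2)=[CH2:6])=[CH2:7])cc1`

`O=[C:3]1[CH2:6][C:2](C(F)(F)F)=[C:8](c2ccccc2)[CH2:7][O:5]1>>O=[C:3]=[O:5].FC(F)(F)[C:2](=[CH2:6])[C:8](c1ccccc1)=[CH2:7]`

As drawn, from left to right, either reaction is a retro-hetero-Diels-Alder loss of carbon dioxide from a 3,6-dihydro-2-pyranone to a diene.

The single change: the group on C2 is an oxazol-2-yl group in the oxazol-2-yl member and a trifluoromethyl group in the trifluoromethyl member, and the rest of the two drawings is identical. The oxazol-2-yl group is a five-membered ring of three carbons, one nitrogen and one oxygen, attached through the carbon between nitrogen and oxygen. The trifluoromethyl group is one carbon bearing three fluorines. Each reactant is a six-membered cyclic ester with one double bond in the ring. Going round that ring: carbonyl carbon C3, methylene C6, alkene carbons C2 and C8, methylene C7, then ring oxygen O5, which closes back onto C3. C8 carries a phenyl group in both members.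

Two bonds break, C6-C3 and C7-O5, and no bond forms between atoms that were apart. C6-C2 rises to a double bond, and so does C8-C7. C2-C8 drops to a single bond. O5-C3 rises to a double bond. Note for later: C2 keeps all three of its neighbours, both of its ring bonds change order, and it stands next to C6, the atom that loses its bond to C3.

Products: carbon dioxide, made of C3, O5 and the carbonyl oxygen, and an open-chain diene with methylene ends C6 and C7 and inner carbons C2 and C8, each inner carbon still carrying its substituent.

A barrier means, for both members, the height above the reactant at its lowest located minimum; all barriers here are electronic energies in the gas phase; gaps of 1.0 kcal/mol or less are left uncalled; each structure is the one optimised at B3LYP-D3(BJ)/def2-SVP, whatever the level of its energy.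

The oxazol-2-yl member comes to a barrier of 42.1 kcal/mol at B3LYP-D3(BJ)/def2-SVP, the trifluoromethyl member to one of 44.1 kcal/mol; between the two lies a gap of 2.0 kcal/mol, the oxazol-2-yl member being the lower.

The barriers at ωB97M-V/def2-TZVP are 48.6 kcal/mol for the oxazol-2-yl member and 49.7 kcal/mol for the trifluoromethyl member; the oxazol-2-yl member's is the lower by 1.1 kcal/mol.

Set against B3LYP-D3(BJ)/def2-SVP, ωB97M-V/def2-TZVP moves the oxazol-2-yl member's barrier by +6.5 kcal/mol and the trifluoromethyl member's by +5.6 kcal/mol; the gap, the trifluoromethyl member's barrier less the oxazol-2-yl member's, goes from +2.0 kcal/mol to +1.1 kcal/mol: a move of 0.9 kcal/mol.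

With 387 pairs of 306 reactions of this class counted, the median size of a barrier's move is 5.7 kcal/mol, that of a gap's move 0.6 kcal/mol; 1.3 kcal/mol or less holds for eight of ten gaps; counted over the 267 pairs whose gap is called at B3LYP-D3(BJ)/def2-SVP: the same order at ωB97M-V/def2-TZVP in 226, the other order in none, too close to call in 41; this pair is one of those counted.

Where a further pair of the class comes in, the estimate of the gap at ωB97M-V/def2-TZVP is the gap at B3LYP-D3(BJ)/def2-SVP, to within 1.3 kcal/mol in eight cases of ten; the barriers themselves move at least twice as far: 5.7 kcal/mol in the median against 0.6 kcal/mol; these numbers leave aside how near either level comes to the truth.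

The gap of this pair moves by 0.9 kcal/mol, which lies within the 1.3 kcal/mol of eight in ten; the order of the two holds, with the oxazol-2-yl member the lower at B3LYP-D3(BJ)/def2-SVP as at ωB97M-V/def2-TZVP.

How often such an estimate holds was counted on some computed cases of the class; for further cases it may hold less often.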